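`C/[N:7]=[N+:1](\C)[N-:3]C(=O)C(F)(F)F.c1ccc([C:8]#[CH:9])nc1`

The ring in which the bonds change holds five atoms, N7, N1, N3, C8 and C9, and the step as drawn is `C/[N:7]=[N+:1](\C)[N-:3]C(=O)C(F)(F)F.c1ccc([C:8]#[CH:9])nc1>>C[N:7]1[N:1](C)[N:3](C(=O)C(F)(F)F)[C:8](c2ccccn2)=[CH:9]1`. As drawn, from left to right, this step is a 1,3-dipolar cycloaddition of an azimine to an alkyne.

On the left stand two molecules. The azimine `C/[N:7]=[N+:1](\C)[N-:3]C(=O)C(F)(F)F` is an open chain of three nitrogens, N7, N1 and N3. N7 carries a methyl group and a double bond to N1. The central N1 carries a second methyl group and the formal positive charge. The end atom N3 carries the formal negative charge and a trifluoroacetyl group, bound through its carbonyl carbon. The alkyne `[CH:9]#[C:8]c1ccccn1` has a terminal triple bond between C8 and C9: C9 bears the hydrogen, and C8 is attached to a pyridine ring at the carbon next to the ring nitrogen. On the right stands one molecule, `C[N:7]1[CH:9]=[C:8](c2ccccn2)[N:3](C(=O)C(F)(F)F)[N:1]1C`, with no formal charges; its five-membered ring contains three nitrogens in a row and two carbons. Two bonds are new there. N7-C9 forms between the methyl-bearing end of the nitrogen chain and the alkyne carbon with the hydrogen, and N3-C8 forms between the acylated end of the chain and the alkyne carbon with the pyridine ring. N7-N1 drops to a single bond. C9-C8, a triple bond on the left, is a double bond on the right. No bond is drawn as broken.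

Both reaction energies are differences between the separate, relaxed molecules of the two sides, product side less reactant side; energies, geometries and harmonic frequencies alike come from B3LYP-D3(BJ)/def2-SVP, gas phase; in this class two molecules become one; each species counts as an ideal gas at 1 atm, 298.15 K. This step's reaction energy: -68.4 kcal/mol in electronic energy, -49.2 kcal/mol in free energy; the correction is +19.2 kcal/mol. Two molecules end as one, so free motion has turned into vibration: the entropy term alone comes to +16.0 kcal/mol; the rest of the correction, +3.2 kcal/mol, is zero-point energy and thermal enthalpy. Over all 22,021 computed steps in which two molecules become one, whatever their class, none larger than 28 non-hydrogen atoms, the median correction is +18.1 kcal/mol, four in five from +16.1 kcal/mol to +19.7 kcal/mol; so a step of no known class is estimated by its electronic reaction energy plus 18.1 kcal/mol, with 2.0 kcal/mol as the margin. That count is mostly of cycloadditions, though, and a whole class of any kind can lie outside its margin, often at about 15 kcal/mol. Within the class, over 413 counted steps, the correction has its median at +17.3 kcal/mol; +15.5 kcal/mol to +18.9 kcal/mol holds four of five; this step lies over that range. With the class known, add 17.3 kcal/mol to a further step's electronic reaction energy to get the one in free energy, with a margin of 1.8 kcal/mol, that range's farthest reach from its median; such a margin covers the correction alone and says nothing of how accurate either reaction energy is. For this step the coarser estimate is -50.3 kcal/mol, the computed value -49.2 kcal/mol: 1.1 kcal/mol away, inside the coarser rule's margin of 2.0 kcal/mol. Worked with the class's median, -68.4 kcal/mol plus 17.3 kcal/mol comes to -51.1 kcal/mol, 1.9 kcal/mol from the computed -49.2 kcal/mol, outside the class's margin of 1.8 kcal/mol; of the two the rule by the count of molecules lands nearer. On the same geometries the more reliable ωB97M-V/def2-TZVP gives this step an electronic reaction energy of -64.6 kcal/mol.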